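Student: In `[H]/N=C(/NC)N(C)O`, how does the methyl group get from one nitrogen to the other, and where along the way does the molecule fall apart?

Start with what is drawn. The labelled reactant is `[H]/N=[C:7](/[NH:1][CH3:9])[N:4](C)O`. The central carbon C7 carries three nitrogens. One is an imine nitrogen with a hydrogen. The next is N1, which bears a hydrogen and the methyl carbon C9. The remaining one is N4, which bears a methyl group of its own and a hydroxyl group. The products are `C[N:4](O)[CH3:9]` and `N=[C:7]=[NH:1]`. So the drawing tells us which bonds must change. C9-N4 forms. C9-N1 breaks. N4-C7 breaks. The reacting atoms N1, C9, N4 and C7 form a ring of four atoms at the transition state.

What would one expect from the structures alone? A forecaster who saw no number reasoned that a saturated carbon passed across a nitrogen-carbon-nitrogen array would have to be taken up by N4 while still attached to N1. It reasoned that N1 should be a poor leaving group and that N4 should be poorly aligned to reach C9. The forecaster thought that the driving force would arrive only at the end, so the saddle point could borrow little from product formation. The barrier was therefore expected to be very high. The forecaster pictured the methyl group roughly midway between the two nitrogens at the saddle point, and it reasoned that the two bonds to C9 would change in concert. It assumed that N4 would have to receive the methyl group before its bond to C7 could give way. From this the forecaster concluded that the transition state would be central and that the path would run in two stages.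

Now we walk the computed path. Two conventions come before anything else. On energies: what follows is electronic energy at B3LYP-D3(BJ)/def2-SVP in the gas phase wherever nothing else is named, with each barrier counted from the minimum at the reactant end of the path. On bonds: the bond orders are of Wiberg's kind, in the IAO basis.

Where is the top of the climb? In the calculation, the transition state comes at 25% of the stretch of the path in which the bonds change. About that position, the blind forecast that the transition state would be central does not hold: judged by how far the bond changes have come, the transition state is early.

How high is it? The path's own summit is an 82.8 kcal/mol barrier in electronic energy above the minimum at the reactant end of the path at B3LYP-D3(BJ)/def2-SVP in the gas phase. A second functional on the same geometry gives an 85.6 kcal/mol barrier in electronic energy above the minimum at the reactant end of the path at ωB97M-V/def2-TZVP//B3LYP-D3(BJ)/def2-SVP in the gas phase. Concerning the height, the blind forecast of 60.0 kcal/mol for the barrier in electronic energy above the minimum at the reactant end of the path at B3LYP-D3(BJ)/def2-SVP in the gas phase lies 22.8 kcal/mol under the calculated value.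

Past the summit, look at where the methyl carbon sits between its two nitrogens, and check the link from N4 to the central carbon. The computed structures show that 51% into the stretch of the path in which the bonds change, the electronic energy at B3LYP-D3(BJ)/def2-SVP in the gas phase stands at 45.9 kcal/mol above the minimum at the reactant end of the path; C9-N4 is 1.65 Å long (bond order 0.88), C9-N1 is 2.46 Å long (0.04), N4-C7 is 1.61 Å long (0.69).

Which bond is still left to watch? Keep your eye on the distance from N4 to C7 as the two fragments part, and go to the product end of the stretch. There, 99% into that stretch the energy stands at 21.7 kcal/mol; C9-N4 is 1.44 Å long (bond order 1.01), C9-N1 is 2.98 Å long (0.00), N4-C7 is 2.24 Å long (0.16).

Do the bonds change one after the other? As for the scission, along the path C9-N4 changes before N4-C7. Likewise, along the path C9-N1 changes before N4-C7. For the two bonds at the methyl carbon, the blind forecast that the two bonds would change together along the path has the numbers leaning against it: the bond orders past the summit put the breaking of C9-N1 ahead of the forming of C9-N4, though the lead is not large enough on every measure for a firm call.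

The forecast that the path would run in two stages does not hold: the path runs in one stage.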